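`CC[CH:5]=[N+:4]=[N-:8].c1coc([C:2]#[CH:7])n1`

Where on its path does the saddle point of this step lie, and how does that stand among steps of its own kind?

The bonds to be made and broken run between the labelled atoms C5, N4, N8, C7 and C2, so let us write the reaction out with those labels: `CC[CH:5]=[N+:4]=[N-:8].c1coc([C:2]#[CH:7])n1>>CC[C@@H:5]1[N:4]=[N:8][CH:7]=[C:2]1c1ncco1`. The step drawn here, read from left to right, is a 1,3-dipolar cycloaddition of a diazo compound to an alkyne.

Take the left side slowly, one molecule at a time. In the diazo compound `CC[CH:5]=[N+:4]=[N-:8]`, C5 is double-bonded to N4, and N4 is double-bonded to N8. N4 carries the formal positive charge, and N8, at the end of the chain, carries the formal negative charge. C5 bears one hydrogen and an ethyl group. In the alkyne `c1coc([C:2]#[CH:7])n1`, C2 and C7 are joined by a triple bond. C7 is the terminal carbon and bears one hydrogen. C2 bears an oxazole ring, a five-membered ring with one oxygen and one nitrogen, attached through the ring carbon that stands between those two heteroatoms.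

Now for the changes. Two bonds form. C5-C2 is a new bond between the carbon of the diazo compound and the alkyne carbon that bears the oxazole ring. N8-C7 is a new bond between the end nitrogen and the terminal alkyne carbon. No bond breaks outright. C5-N4 drops to a single bond, and C2-C7 drops to a double bond. N4-N8 is drawn as a double bond on both sides of the arrow.

Next, look at the right side, `CC[C@@H:5]1[N:4]=[N:8][CH:7]=[C:2]1c1ncco1`. Walk round its ring: C5, N4, N8, C7, C2 and back to C5, which makes five atoms, with double bonds at N4-N8 and C2-C7. C5 now carries four different substituents: its hydrogen, its ethyl group, N4 and C2. It is drawn as a stereocentre. C7 keeps its hydrogen and is bonded to N8. C2 keeps the oxazole ring, and the carbon with the ethyl group and the carbon with the oxazole ring are direct neighbours in the new ring. The oxazole ring itself is drawn alike on both sides, and none of its atoms is a reacting atom.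

At the saddle point the reacting atoms form a ring of five atoms: C5, N4, N8, C7 and C2.

How far a bond has come means the share that it has made of its change in Wiberg bond order between the path's two ends; energies are electronic, at B3LYP-D3(BJ)/def2-SVP, in the gas phase, counted from the complex of the two partners. 11.1 kcal/mol up to the saddle point, -56.8 kcal/mol from end to end of the path. At the saddle point C5-C2 measures 2.28 Å (bond order 0.27) and N8-C7 measures 2.35 Å (bond order 0.25). The 252 steps of its class, computed alike, have a median of 26% for how far the two forming bonds have come at the saddle point, and eight of ten lie between 23% and 30%; here it is 24% on the mean: this step lies at the lower edge of that span, within a point of its end. Up to a reaction energy of -44.3 kcal/mol, their median, these steps make up the more downhill half, with saddle points at a median of 25%; the other half at 28%: in this class the bonds have come less far at the saddle points of the more downhill steps; this step is of the more downhill half. Its class beside two others computed alike, in the order of their median reaction energies; each gives that median and the median of how far the bonds have come at the saddle points: this step's own class, 252 steps: -44.3 kcal/mol, 26%; 150 steps of the kind a propargyl Claisen-type [3,3]-sigmatropic rearrangement to an allene: -23.1 kcal/mol, 39%; 278 steps of the kind a loss of dinitrogen from a 2,5-disubstituted tetrazole to a nitrile imine: +19.6 kcal/mol, 68%. Within 4 points of the median of this step's class: there lie eight of ten or more of its steps, and so much a next step of the class has to allow for; less far the more downhill that next step is.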